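What did the forecaster have to go on? Only the drawn structures, the list of bonds that change, and the method and medium of the calculation. It had no geometry of the saddle point and no energy. The step itself is `[H]/N=[C:9](N)/[N:4]=[C:7](/C)[N:1](C)N>>[H]/N=[C:9](\N)[N:1](C)N.C[C:7]#[N:4]`.

What do the structures say? In the reactant `[H]/N=[C:9](N)/[N:4]=[C:7](/C)[N:1](C)N`, N1 carries a methyl group and an amino group and is bonded to C7. C7 bears a methyl group and is doubly bonded to N4, and N4 is singly bonded to C9. In the products, N1-C9 forms, C9-N4 breaks and N1-C7 breaks. C7 and N4 are then the nitrile group of `C[C:7]#[N:4]`, and N1 is attached to C9 in `[H]/N=[C:9](\N)[N:1](C)N`. The four reacting atoms N1, C7, N4 and C9 make a ring of four atoms at the transition state.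

How high did the forecaster think the barrier would be? The forecaster reasoned that a four-membered ring gives poor orbital alignment, so the climb should be costly. It reasoned that the lone pair on N1 could attack C9 as a nucleophile. The forecaster thought that the amino group on C9 could steady positive charge there, and that N4 would take up negative charge. The forecaster argued that this polar character should take something off the cost.

What did it think of the geometry? The forecaster reasoned that the breaking and forming bonds at N1 join similar partners, so the two distances should be roughly alike. It expected N1-C7 to be somewhat the longer of the two. The forecaster concluded that the transition state would be central.

What does the saddle point look like in the calculation? The calculation gives 1.64 Å for N1-C9 and 2.01 Å for C9-N4 and 1.57 Å for N1-C7 at the transition state. The guess that N1-C7 would be somewhat longer than N1-C9 does not hold: it is the shorter of the two.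

How far has each bond changed there? A word on terms: by bond order is meant the Wiberg bond order in the IAO basis, by charge the IAO charge, at B3LYP-D3(BJ)/def2-SVP on the data set's geometries. The calculation gives a bond order of 0.71 for N1-C9 at the transition state and a bond order of 0.75 for N1-C7. For the other breaking bond it gives a bond order of 0.36 for C9-N4, and for the nitrile bond a bond order of 2.09 for C7-N4. On the shares of change: N1-C9 has made 64% of its change in bond order, C9-N4 has made 68% of its change in bond order, and N1-C7 has made 27% of its change in bond order. Over the three: on average the three forming and breaking bonds stand at 53% of their change in bond order.

Where does the charge sit? The calculation gives C9 with a charge of 0.36 e and N4 with a charge of -0.46 e.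

What are the energies? As a convention, energies are given in electronic energy at B3LYP-D3/TZVP in the gas phase, unless something else is named, and a barrier is counted from the reactant as the data set optimised it on its own. The RGD1 data set gives the energies, at B3LYP-D3/TZVP; ours, on the set's geometries, are the bond orders and charges, at B3LYP-D3(BJ)/def2-SVP; the set assigned the saddle point to this reaction with a trained classifier, and it reports no path followed from it at a DFT level. The calculation gives a barrier of 61.3 kcal/mol in electronic energy at B3LYP-D3/TZVP in the gas phase (above the reactant as the data set optimised it on its own). Between the two sides it gives a 9.5 kcal/mol reaction energy in electronic energy at B3LYP-D3/TZVP in the gas phase (between the molecules of the two sides, each as the data set optimised it on its own). For the way back it gives a reverse barrier of 51.8 kcal/mol in electronic energy at B3LYP-D3/TZVP in the gas phase (above the separate products, each as the data set optimised it on its own).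

What became of the forecast, item by item? On the barrier: the blind forecast of 38.0 kcal/mol for the barrier in electronic energy at B3LYP-D3/TZVP in the gas phase (above the reactant as the data set optimised it on its own) lies 23.3 kcal/mol under the calculated value. On the forming bond: the blind forecast of 1.85 Å for N1-C9 at the transition state is 0.21 Å longer than the calculated value. On the breaking bond at N1: the forecast of 1.95 Å for N1-C7 is 0.38 Å longer than the calculated value. On the position of the transition state: the blind forecast that the transition state would be central holds: the transition state is central.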